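`C[Si](C)(C)[C@:8]1(C)[CH:7]=[CH:9][O:3]1`

Which groups sit on the reacting atoms? C8 carries a methyl group and a trimethylsilyl group, so silicon stands directly on a ring carbon. The same carbon also holds O3 and C7. C7 and C9 each bear one hydrogen, and O3 has no substituent: it links C9 to C8.

What is the reaction as drawn? It is `C[Si](C)(C)[C@:8]1(C)[CH:7]=[CH:9][O:3]1>>C[Si](C)(C)/[C:8](C)=[CH:7]\[CH:9]=[O:3]`.

What does the left side contain? It contains a four-membered ring of O3, C8, C7 and C9, with a double bond between C7 and C9. The right side contains no ring at all: the same atoms stand in an open chain, running C8, C7, C9, O3.

Which bonds change? O3-C8 breaks, and this opens the ring. O3-C9 rises to a double bond, which makes O3 the carbonyl oxygen of an aldehyde. C7-C8 rises to a double bond, and C9-C7 drops to a single bond. No new bond forms between atoms that were apart in the reactant.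

What becomes of C8 and its groups? In the reactant, C8 is a stereocentre with four different groups on it: methyl, trimethylsilyl, O3 and C7. In the product it is a doubly bonded carbon, and the molecule has no stereocentre left. The methyl and trimethylsilyl groups stay on C8, and no bond to silicon stands among those that change. As drawn, the trimethylsilyl group and C9 lie on the same side of the C7-C8 double bond, with the methyl group on the other side.

Energies are electronic, at B3LYP-D3(BJ)/def2-SVP; the barrier is counted from the minimum at the reactant end of the path; each number in a solvent rests on single points at the gas-phase geometries and is set against the gas phase; 0.5 kcal/mol or less counts as about the same. The calculation gives this ring opening a barrier of 20.1 kcal/mol in the gas phase.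

Acetonitrile lowers the barrier by 1.2 kcal/mol in the conductor-like model and lowers it by 0.8 kcal/mol in SMD. Toluene lowers the barrier by 0.6 kcal/mol in the conductor-like model and lowers it by 0.3 kcal/mol in SMD: the second counts as about the same as in the gas phase. In the conductor-like model the barrier comes out 0.6 kcal/mol lower in acetonitrile than in toluene.

The charges are IAO charges. The labelled atoms are O3, C7, C8 and C9, and at them O3-C8 breaks, O3-C9 rises to a double bond, C7-C8 rises to a double bond and C9-C7 drops to a single bond. At the transition state the labelled atoms bear 0.20 e more charge, signs aside, than at the reactant end of the path. Of every 100 steps computed alike whose labelled atoms bear over 0.10 e more charge, signs aside, at the transition state, acetonitrile in the conductor-like model lowers the barrier in 64, leaves it about the same in 21 and raises it in 15: this step is one of the 64 with the lower barrier; in SMD acetonitrile lowers this step's barrier.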